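Question: for the fragmentation `[H]/[N:7]=[C:2](/C)[CH:1](C)[O:4][CH3:5]>>C/[C:2]([NH2:7])=[CH:1]\C.[O:4]=[CH2:5]`, how high is the barrier, how long are the breaking bonds at the saddle point, and where on the path does the saddle point lie?

The forecaster pictured a retro-ene fragmentation on first seeing the structures. As drawn, the reactant `[H]/[N:7]=[C:2](/C)[CH:1](C)[O:4][CH3:5]` carries an imine nitrogen N7 on C2, and the neighbouring carbon C1 bears a methoxy group through O4. H5 sits on the methoxy carbon C5. In the products `C/[CH:1]=[C:2](\C)[NH2:7]` and `[CH2:5]=[O:4]`, the former H5 is bound to N7 and the link between C1 and O4 is gone. The list of changes reads as follows: N7-H5 forms, C5-H5 breaks, C1-O4 breaks. The drawn structures also show that C1-C2 rises to a double bond, C5-O4 rises to a double bond, and C2-N7 drops to a single bond. The atoms H5, N7, C2, C1, O4 and C5 make up the ring of six atoms at the transition state.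

The forecaster expected all these changes to be coupled in one transition state. On the side of ease, the forecaster judged the imine nitrogen to be a reasonable taker of hydrogen. It also expected the methyl groups on C1 and C2 to give some help to the developing double bond. On the side of difficulty, the forecaster reasoned that the hydrogen would have to leave a methyl carbon that it mistakenly took to be unactivated, though C5 is α to the ether oxygen. The forecaster thought the carbon-oxygen bond to be cleaved a strong one. The forecaster assumed that the new carbonyl group and the enamine would supply a pull toward the products. Fragmentations of this kind were nevertheless expected to demand distortion, and the forecaster inferred its barrier from what it thought usual for them.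

For the geometry, the forecaster reasoned that the heavy-atom bond would be stretched past its equilibrium value at the saddle point. The migrating hydrogen was expected to stand close to midway between its two partners. Since the cleavage would be advanced while the hydrogen and the new double bond would be only partway, the forecaster concluded that the transition state should lie in the middle of the path.

Now the answer from the calculation, beginning with the geometry. The methoxy carbon starts with a C5-H5 distance of 1.11 Å at the reactant end of the path, and the optimised saddle point has a C5-H5 distance of 1.37 Å at the transition state. The forecast of 1.35 Å for C5-H5 was 0.02 Å too short, which counts as a hit. The hydrogen's other partner stands at an N7-H5 distance of 1.31 Å. The ether link begins with a C1-O4 distance of 1.41 Å at the reactant end of the path and is found with a C1-O4 distance of 1.95 Å at the transition state. On this length, the forecast of 1.95 Å for C1-O4 was exactly right, which counts as a hit.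

The motion across the saddle point is described by a single imaginary frequency of 1403i cm-1. Within that mode, C5-H5 makes up 52% of the stretching of the three forming and breaking bonds in the imaginary mode, and N7-H5 makes up 47% of the stretching of the three forming and breaking bonds in the imaginary mode. For the heavy-atom bond, C1-O4 makes up 1% of the stretching of the three forming and breaking bonds in the imaginary mode.

The next question is how far each bond has come, and for this a convention is needed: the bond orders are of Wiberg's kind, in the IAO basis and the charges are IAO charges, at B3LYP-D3(BJ)/def2-SVP. By this count, N7-H5 has made 49% of its change in bond order at the transition state, and C5-H5 has made 52% of its change in bond order. For the ether link, C1-O4 has made 57% of its change in bond order. The two breaking bonds can be set side by side: the bond order of C5-H5 at the transition state, 0.46, and that of C1-O4, 0.42, are about the same. The bonds that only change their order show a bond order of 1.36 for C1-C2 at the transition state, a bond order of 1.37 for C5-O4 and a bond order of 1.39 for C2-N7. As a summary figure, on average the three forming and breaking bonds stand at 53% of their change in bond order, and the computed measure of coupling is a synchronicity of 0.96 at the transition state. In addition, the path has a single stage. Regarding the place of the saddle point, the blind forecast that the transition state would be central holds: the saddle point is central.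

The charge on the migrating hydrogen goes from 0.11 e on H5 at the reactant end of the path to 0.17 e on H5 at the transition state.

Last comes the energy, with its convention stated once: barriers are counted from the minimum at the reactant end of the path; unless something else is named they are given in electronic energy, in the gas phase, at ωB97M-V/def2-TZVP//B3LYP-D3(BJ)/def2-SVP. The two fragments lie at a reaction energy of 12.2 kcal/mol in electronic energy between the minima at the two ends of the path at ωB97M-V/def2-TZVP//B3LYP-D3(BJ)/def2-SVP in the gas phase. The climb to the saddle point comes out as a barrier of 57.9 kcal/mol in electronic energy above the minimum at the reactant end of the path at ωB97M-V/def2-TZVP//B3LYP-D3(BJ)/def2-SVP in the gas phase. The blind forecast of 43.0 kcal/mol for the barrier in electronic energy above the minimum at the reactant end of the path at ωB97M-V/def2-TZVP//B3LYP-D3(BJ)/def2-SVP in the gas phase was 14.9 kcal/mol too low.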